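`C[Si:9](C)(C)[C:2](c1ccc(C(F)(F)F)cc1)=[O:6]`

Two groups sit on the carbonyl carbon C2: a trimethylsilyl group, joined through Si9, and a benzene ring with a trifluoromethyl group at the ring position opposite C2. The third partner of C2 is O6, held by a double bond. The reaction as drawn is `C[Si:9](C)(C)[C:2](c1ccc(C(F)(F)F)cc1)=[O:6]>>C[Si:9](C)(C)[O:6][C:2]c1ccc(C(F)(F)F)cc1`. As drawn, from left to right, this step is a 1,2-shift of silicon from carbon to oxygen in an acylsilane. On the left, O6 is a terminal oxygen with C2 as its one neighbour, and Si9 has four single bonds, one of them to C2. The right-hand molecule is an isomer of the left-hand one, with the same atoms and the same count of each, and neither side carries a formal charge. Si9-O6 is the new bond on the product side. Si9-C2 is gone from it. C2-O6 drops to a single bond. O6 on the right stands between Si9 and C2, as the oxygen of a silyl ether linkage. Si9 has four single bonds there as well, now with O6 in the place of C2. C2 on the right has two neighbours, O6 and the ring, with no hydrogen and no charge, which makes it a carbene carbon. C2 uses all four of its valences on the left and two on the right. The level is B3LYP-D3(BJ)/def2-SVP in the gas phase, for geometries and harmonic frequencies too; throughout this class one molecule becomes another; both reaction energies are differences between the reactant and the product, each at its lowest located minimum, product side less reactant side; 298.15 K, every species an ideal gas at 1 atm. This step's reaction energy is 28.3 kcal/mol in electronic energy and 26.9 kcal/mol in free energy: a correction of -1.4 kcal/mol. -0.6 kcal/mol is the entropy term by itself: with the count of molecules unchanged, translation carries over and rotation nearly so; the rest of the correction, -0.8 kcal/mol, is zero-point energy and thermal enthalpy. Taking every class together, over 14,077 computed steps in which one molecule becomes another, none larger than 26 non-hydrogen atoms, the corrections centre on a median of 0.0 kcal/mol, with four in five between -1.7 kcal/mol and +2.8 kcal/mol; for any such step of a class not counted here the electronic reaction energy stands as the estimate; margin 2.8 kcal/mol. Narrowed to this class (105 counted steps) the median correction is -0.8 kcal/mol and four in five fall between -1.5 kcal/mol and -0.1 kcal/mol; the step told here stands inside that range. The reaction energy in free energy of a further step of this class is estimated by its electronic reaction energy less 0.8 kcal/mol, the margin being 0.7 kcal/mol (how far that range reaches from its median); a margin here is on the correction alone, not on the reaction energy's own accuracy. On this step the coarser rule adds nothing: 28.3 kcal/mol against 26.9 kcal/mol computed, 1.4 kcal/mol apart, inside the coarser rule's margin of 2.8 kcal/mol. With the class's median instead, 28.3 kcal/mol less 0.8 kcal/mol makes 27.5 kcal/mol, 0.6 kcal/mol away from the computed 26.9 kcal/mol, inside the class's margin of 0.7 kcal/mol; the nearer estimate is the class's.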